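The reactant `C/[C:8]([C:5](=O)[CH3:2])=[C:7](\N)O` carries an acetyl group on C8: the carbonyl carbon C5 bears an oxygen atom and the methyl carbon C2. C8 also bears a methyl group of its own and is drawn with a double bond to C7. On C7 sit an amino group and a hydroxyl group.

What must happen to reach `C[C:8](=[C:5]=O)[C:7](N)(O)[CH3:2]`? The methyl carbon moves from one end of the three-carbon chain to the other. C2-C5 breaks and C2-C7 forms. C5-C8 rises to a double bond, so that C5 ends up doubly bonded to both its oxygen and C8. C7-C8 drops to a single bond, and C7 then carries four substituents. The reacting atoms C2, C5, C8 and C7 form a ring of four atoms at the transition state.

What would one expect from these structures alone? The forecaster reasoned that a thermal shift of an alkyl group across three carbons has no easy route, since the methyl group would have to bridge over C8 and bind toward both ends at once. It reasoned that the amino and hydroxyl groups on C7 and the carbonyl group at C5 should ease a partly charge-separated transition state, so the barrier was expected to lie below that of a plain hydrocarbon methyl shift. The forecaster thought that the product gives up the conjugated system of the reactant, so that the step should cost energy and the transition state should be late. The forecaster argued that stretching the old bond is what creates the bridging geometry, so C2-C5 should change before C2-C7. It pictured a single event through one bridged transition state.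

Two conventions come before the numbers. Throughout, energies are given in electronic energy at B3LYP-D3(BJ)/def2-SVP in the gas phase, unless something else is named, and a barrier is counted from the minimum at the reactant end of the path. Likewise, by bond order is meant the Wiberg bond order in the IAO basis.

Where do the methyl carbon and its two partners stand at the reactant end of the stretch? In the calculation, 2% into the stretch of the path in which the bonds change, the electronic energy at B3LYP-D3(BJ)/def2-SVP in the gas phase stands at 46.3 kcal/mol above the minimum at the reactant end of the path; C2-C7 is 2.49 Å long (bond order 0.02), C2-C5 is 1.68 Å long (0.88).

How high is the top of the path? The calculation finds a barrier in electronic energy above the minimum at the reactant end of the path at B3LYP-D3(BJ)/def2-SVP in the gas phase that comes to 67.9 kcal/mol. Beside it stands a barrier in electronic energy above the minimum at the reactant end of the path at ωB97M-V/def2-TZVP//B3LYP-D3(BJ)/def2-SVP in the gas phase that comes to 68.1 kcal/mol. On the height, the blind forecast of 52.0 kcal/mol for the barrier in electronic energy above the minimum at the reactant end of the path at B3LYP-D3(BJ)/def2-SVP in the gas phase was 15.9 kcal/mol too low.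

Where along the stretch does that top lie? The transition state comes at 47% of the stretch of the path in which the bonds change. The blind forecast that the transition state would be late does not hold: judged by how far the bond changes have come, the transition state is central.

Which of the two bonds to the methyl carbon moves when? For the bond to the carbonyl carbon, C2-C5 reaches half of its change at 40% of the stretch of the path in which the bonds change. For the bond to the carbon with the two heteroatoms, C2-C7 reaches half of its change at 57% of that stretch. Now the sequence: the blind forecast that C2-C5 would change before C2-C7 along the path has the numbers leaning its way: they put C2-C5 ahead, though not by enough on every measure for a firm call.

Does anything interrupt the passage? As to the shape of the path, the forecast that the path would run in one stage holds: along the path the bonds change in one stage.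

What remains is to look at the same two distances at the product end. There, 98% into the stretch of the path in which the bonds change, the electronic energy at B3LYP-D3(BJ)/def2-SVP in the gas phase stands at 38.6 kcal/mol above the minimum at the reactant end of the path; C2-C7 is 1.73 Å long (bond order 0.90), C2-C5 is 2.40 Å long (0.02).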